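In `CC[C@@H:7](C)[NH:5][CH:3]=[O:4]>>[O+:4]#[C-:3].[H]/[N:5]=[C:7](/C)CC.[H][H]`, three bonds have to break and one has to form: C3-H3, C7-H7 and N5-C3 break, and H7-H3 forms. Read from the structures, H3 starts on the formyl carbon C3 and H7 on C7, the carbon that carries the methyl and ethyl groups; the two hydrogens leave as a hydrogen molecule. C7-N5 rises to a double bond, which gives the imine, and C3-O4 rises to a triple bond as C3 departs with O4 as carbon monoxide. One reactant thus yields three products.

The geometries of this step were located at B3LYP-D3(BJ)/def2-SVP: the saddle point and the minima on both sides were optimised there, and every other level in this discussion is a single point on those geometries. At the saddle point, five of the six reacting atoms form a ring, and a bond that changes lies outside it. Two matters are open. How high is the barrier to this fragmentation at each level, and what is the reaction energy? How far does each single-point level stand from the level of the geometries?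

What follows is electronic energy at B3LYP-D3(BJ)/def2-SVP in the gas phase wherever nothing else is named, with each barrier counted from the minimum at the reactant end of the path. For the passage from the reactant over the saddle point, the calculation finds an 82.4 kcal/mol barrier in electronic energy above the minimum at the reactant end of the path at B3LYP-D3(BJ)/def2-SVP in the gas phase. The step as a whole carries a reaction energy of 48.4 kcal/mol in electronic energy between the minima at the two ends of the path at B3LYP-D3(BJ)/def2-SVP in the gas phase.

The first single-point level is M06-2X/def2-TZVP. For this fragmentation it yields an 85.4 kcal/mol barrier in electronic energy above the minimum at the reactant end of the path at M06-2X/def2-TZVP//B3LYP-D3(BJ)/def2-SVP in the gas phase. Over the whole step the calculation has a reaction energy of 41.0 kcal/mol in electronic energy between the minima at the two ends of the path at M06-2X/def2-TZVP//B3LYP-D3(BJ)/def2-SVP in the gas phase. Set against B3LYP-D3(BJ)/def2-SVP, M06-2X/def2-TZVP//B3LYP-D3(BJ)/def2-SVP raises the barrier, counted from the minimum at the reactant end of the path, by 3.0 kcal/mol, both in electronic energy in the gas phase.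

The second single-point level is ωB97M-V/def2-TZVP. The saddle point now stands behind an 84.6 kcal/mol barrier in electronic energy above the minimum at the reactant end of the path at ωB97M-V/def2-TZVP//B3LYP-D3(BJ)/def2-SVP in the gas phase. Across the whole step comes a reaction energy of 40.1 kcal/mol in electronic energy between the minima at the two ends of the path at ωB97M-V/def2-TZVP//B3LYP-D3(BJ)/def2-SVP in the gas phase. Set against B3LYP-D3(BJ)/def2-SVP, ωB97M-V/def2-TZVP//B3LYP-D3(BJ)/def2-SVP raises the barrier, counted from the minimum at the reactant end of the path, by 2.2 kcal/mol, both in electronic energy in the gas phase.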